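One bond has to be made and one broken in `CC(C)C[N+:6]([BH3-:8])=[CH2:1]>>CC(C)C[N:6]([BH2:8])[CH3:1]`: H8-C1 forms and B8-H8 breaks. C1-N6 drops to a single bond in the same step. H8 starts on B8, which carries a formal negative charge and holds two further hydrogens. N6 carries the formal positive charge and bears the isobutyl group, B8 and the methylene end C1. As drawn, the product has no formal charges, and C1 has become a methyl group.

As drawn, from left to right, this step is a hydride shift from boron to carbon in the Lewis adduct of a borane and an imine. The step starts from the Lewis adduct of the borane and the imine, and the B-N bond stays; the saddle point and the path are computed here for that adduct alone, in the gas phase.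

Three things stay open. How high is the climb to the saddle point? From which starting point is that height counted? And how far does the number move when the level of theory changes on the same geometries?

The height needs a convention. Here it is: unless something else is named, an energy here is an electronic energy at ωB97M-V/def2-TZVP on geometries from B3LYP-D3(BJ)/def2-SVP in the gas phase and a barrier is counted from the reactant at its lowest located minimum. For this adduct, the calculation finds a barrier that comes to 28.9 kcal/mol in electronic energy above the reactant at its lowest located minimum at ωB97M-V/def2-TZVP//B3LYP-D3(BJ)/def2-SVP in the gas phase.

What about the starting point? The reactant at its lowest located minimum is one zero, and the minimum at the reactant end of the path is a starting point of its own. The same saddle point also has a barrier that comes to 27.5 kcal/mol in electronic energy above the minimum at the reactant end of the path at ωB97M-V/def2-TZVP//B3LYP-D3(BJ)/def2-SVP in the gas phase.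

What do other levels make of the same structures? With the saddle point and the minima on both sides kept as optimised at B3LYP-D3(BJ)/def2-SVP, the barrier in electronic energy above the reactant at its lowest located minimum in the gas phase comes to 30.2 kcal/mol at B3LYP-D3(BJ)/def2-SVP, 30.2 kcal/mol at B3LYP-D3(BJ)/def2-TZVP, 29.6 kcal/mol at M06-2X/def2-TZVP, 29.9 kcal/mol at ωB97X-D/def2-TZVP and 28.9 kcal/mol at ωB97M-V/def2-TZVP.

How far does each one move from the level of the geometries? Take the basis set first, with the functional kept: from B3LYP-D3(BJ)/def2-SVP to B3LYP-D3(BJ)/def2-TZVP//B3LYP-D3(BJ)/def2-SVP the barrier, counted from the reactant at its lowest located minimum, moves by 0.0 kcal/mol: the two values count as about the same; both barriers are in electronic energy in the gas phase. Then the functional changes. With B3LYP-D3(BJ)/def2-SVP as the reference, M06-2X/def2-TZVP//B3LYP-D3(BJ)/def2-SVP moves the barrier, counted from the reactant at its lowest located minimum, by no more than 0.6 kcal/mol, in electronic energy in the gas phase: the two values count as about the same. Likewise, with B3LYP-D3(BJ)/def2-SVP as the reference, ωB97X-D/def2-TZVP//B3LYP-D3(BJ)/def2-SVP moves the barrier, counted from the reactant at its lowest located minimum, by no more than 0.3 kcal/mol, in electronic energy in the gas phase: the two values count as about the same.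

Where does the step lead? It ends at the neutral product, with the former H8 on C1 and with B8 still bound to N6.

The step has a reaction energy of -30.9 kcal/mol in electronic energy between the minima at the two ends of the path at ωB97M-V/def2-TZVP//B3LYP-D3(BJ)/def2-SVP in the gas phase.

The path shows a reaction energy of -30.8 kcal/mol in electronic energy between the minima at the two ends of the path at B3LYP-D3(BJ)/def2-SVP in the gas phase.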